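The forecaster could see the structures, the bonds that change and the level and medium of the calculation, and it could see no number from that calculation.

The step as drawn is `C[C:8](=[O:7])/[CH:5]=[CH:1]/Cl.C[C:9](C)=[CH:2]c1ccco1>>C[C:8]1=[CH:5][C@H:1](Cl)[C@@H:2](c2ccco2)[C:9](C)(C)[O:7]1`.

As drawn, from left to right, this step is a hetero-Diels-Alder reaction of a heterodiene with an alkene.

Partner A is `C[C:8](=[O:7])/[CH:5]=[CH:1]/Cl`, which bears C1, C5, O7 and C8, and partner B is `C[C:9](C)=[CH:2]c1ccco1`, which bears C2 and C9.

Partner A carries a chlorine on C1, and its chain runs from C1 through C5 and C8 to the carbonyl oxygen O7. Partner B has a furan ring on C2 and two methyl groups on C9. In the product C1-C2 and O7-C9 have formed, and the drawn ring holds six atoms: O7, C8, C5, C1, C2 and C9. Read from the drawings, C5-C8 rises to a double bond, while C1-C5, C8-O7 and C2-C9 each drop to a single bond.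

What did the structures suggest to the forecaster? The forecaster reasoned that the chlorine and the conjugated carbonyl should make C1 the electron-poor end of the chain. The forecaster reasoned that the furyl group and the two methyl groups would push electron density outward, so that C2 would be the nucleophilic carbon, but this premise is probably mistaken: the furyl group opposes the methyl groups and is likely to make C9 the more nucleophilic end of the alkene. On that premise, the forecaster expected C9 to behave almost like a developing carbocation. The forecaster assumed one concerted step that should be strongly asynchronous.

What would that mean for the two new bonds? The forecaster expected C1-C2 to be well advanced at the transition state, and it expected O7-C9 to stay wide open.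

Where would the transition state sit, and how high? The forecaster concluded that a barely formed bond and an unclosed ring would place the transition state early. The forecaster argued that the match between the two partners should lower the barrier counted from a preformed complex.

Now the geometry. The calculation locates a transition state in which the reacting atoms form a ring of six atoms, with an exo shape.

Take C1-C2. The optimised saddle point has a C1-C2 distance of 2.10 Å at the transition state. The forecast of 2.02 Å for C1-C2 turned out 0.08 Å too short, which counts as a hit. The finished ring has a C1-C2 distance of 1.54 Å at the product end of the path.

The other forming bond is O7-C9. Here the saddle point has an O7-C9 distance of 2.06 Å at the transition state. The forecast of 2.75 Å for O7-C9 turned out 0.69 Å too long. In the finished ring this link shows an O7-C9 distance of 1.45 Å at the product end of the path.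

How far have the bonds changed at the saddle point? By bond order is meant the Wiberg bond order in the IAO basis, by charge the IAO charge, at B3LYP-D3(BJ)/def2-SVP. Along the path the bonds change in one stage. The two new links carry a bond order of 0.44 for C1-C2 at the transition state and a bond order of 0.33 for O7-C9. Within the chain of partner A the calculation assigns a bond order of 1.37 for C5-C8 and a bond order of 1.36 for C1-C5. The carbonyl link and the link from partner B have a bond order of 1.43 for C8-O7 and a bond order of 1.31 for C2-C9. C1-C2 stands at 45% of its change in bond order, and O7-C9 stands at 37% of its change in bond order. On average the two forming bonds stand at 41% of their change in bond order, with a synchronicity of 0.89 at the transition state. The blind forecast that the transition state would be early does not hold: the saddle point is central.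

Energies come next. Unless the sentence names something else, read every energy as enthalpy at ωB97M-V/def2-TZVP on geometries from B3LYP-D3(BJ)/def2-SVP in the gas phase and every barrier as measured from the complex of the two partners.

What do the frontier orbitals of the two partners look like? Partner A has the HOMO of partner A at -7.1 eV at B3LYP-D3(BJ)/def2-SVP and the LUMO of partner A at -1.9 eV at B3LYP-D3(BJ)/def2-SVP. Partner B has the HOMO of partner B at -5.5 eV at B3LYP-D3(BJ)/def2-SVP and the LUMO of partner B at -0.7 eV at B3LYP-D3(BJ)/def2-SVP. The gap from the HOMO of partner A to the LUMO of partner B at B3LYP-D3(BJ)/def2-SVP, 6.4 eV, is larger than the gap from the HOMO of partner B to the LUMO of partner A at B3LYP-D3(BJ)/def2-SVP, 3.6 eV.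

What does it cost to reach the saddle point? Each partner must be distorted, and the two distorted partners then interact. The 19.3 kcal/mol of electronic energy to distort partner A, the 17.1 kcal/mol of electronic energy to distort partner B and the electronic interaction energy of -18.7 kcal/mol between them add up to the barrier of 17.7 kcal/mol in electronic energy above the separated molecules at B3LYP-D3(BJ)/def2-SVP in the gas phase.

How high is the step itself, and where does it end? The reaction as a whole has a reaction energy that comes to -22.3 kcal/mol in enthalpy between the minima at the two ends of the path at ωB97M-V/def2-TZVP//B3LYP-D3(BJ)/def2-SVP in the gas phase. For the step itself the calculation reports a barrier that comes to 30.7 kcal/mol in enthalpy above the complex of the two partners at ωB97M-V/def2-TZVP//B3LYP-D3(BJ)/def2-SVP in the gas phase. The blind forecast of 17.0 kcal/mol for the barrier in enthalpy above the complex of the two partners at ωB97M-V/def2-TZVP//B3LYP-D3(BJ)/def2-SVP in the gas phase turned out 13.7 kcal/mol too low.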